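`COC(=O)C[S:1]C.CC(C)[C:3](=[O:8])[O:5][OH:9]`

Start with what hangs on the reacting atoms. S1 carries a methyl group and a methylene, and that methylene bears a methyl ester group. O9 is the end of the peroxide, bonded to H9 and to O5. O5 sits on C3, and C3 also carries the carbonyl oxygen O8 and an isopropyl group.

The step as drawn: `COC(=O)C[S:1]C.CC(C)[C:3](=[O:8])[O:5][OH:9]>>COC(=O)C[S@:1](C)=[O:9].CC(C)[C:3]([OH:8])=[O:5]`.

As drawn, from left to right, this step is an oxidation of a sulfide or thiophene at sulfur by a peracid.

Reading the two sides against each other, S1-O9 and H9-O8 form, and O9-H9 and O9-O5 break. O5-C3 rises to a double bond and C3-O8 drops to a single bond.

The forecaster reasoned that the ester group would lower the nucleophilicity of S1. It thought the isopropyl group would make the peroxide a slightly weaker oxidant. Both effects should nudge the barrier upward, yet the weak oxygen-oxygen bond should keep the step intrinsically easy. The forecaster argued that the attack of S1 on O9 would drive everything else. It reasoned that S1-O9 would change before H9-O8. H9 would stay largely on O9 at the transition state and would move to O8 only as the leaving oxygen took on carboxylate character. The forecaster concluded that the transition state would be early because the sulfur-oxygen bond would be only partly formed and the proton would have hardly moved. A single saddle with no intermediate was expected. The forecaster judged that the lag of the proton would give the path two stages.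

Now the path. What follows is electronic energy at B3LYP-D3(BJ)/def2-SVP in the gas phase wherever nothing else is named, with each barrier counted from the complex of the two partners. Charges are IAO charges and bond orders are Wiberg bond orders in the IAO basis.

Where does the transition state lie? The transition state lies at 42% of the stretch of the path in which the bonds change.

On S1-O9 and O9-O5, the calculation finds that at 42% of the stretch of the path in which the bonds change the electronic energy at B3LYP-D3(BJ)/def2-SVP in the gas phase is 14.6 kcal/mol above the complex of the two partners, with S1-O9 at 2.13 Å (bond order 0.46), H9-O8 at 1.67 Å (0.14), O9-H9 at 1.01 Å (0.72), O9-O5 at 1.86 Å (0.48).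

That saddle point amounts to a 14.6 kcal/mol barrier in electronic energy above the complex of the two partners at B3LYP-D3(BJ)/def2-SVP in the gas phase.

Beside it stands a 22.4 kcal/mol barrier in electronic energy above the complex of the two partners at ωB97M-V/def2-TZVP//B3LYP-D3(BJ)/def2-SVP in the gas phase.

The blind forecast of 15.0 kcal/mol for the barrier in electronic energy above the complex of the two partners at B3LYP-D3(BJ)/def2-SVP in the gas phase was 0.4 kcal/mol too high, which counts as a hit.

Next, the place of the saddle point. The blind forecast that the transition state would be early holds: judged by how far the bond changes have come, the transition state is early.

Do the bonds change together or one after the other? The forecast that S1-O9 would change before H9-O8 along the path holds: along the path H9-O8 lags behind S1-O9.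

For the sulfur-oxygen bond, S1-O9 reaches half of its change at 54% of the stretch of the path in which the bonds change.

Turning to H9, H9-O8 reaches half of its change at 88% of that stretch.

As for both bonds at H9, along the path H9-O8 and O9-H9 change together.

The peroxide bond gets its own note: along the path O9-H9 lags behind O9-O5.

And the shape of the path: the blind forecast that the path would run in two stages does not hold: along the path the bonds change in one stage.

Then for H9-O8 and O9-H9, the optimised path has this: at 98% of the stretch of the path in which the bonds change the electronic energy at B3LYP-D3(BJ)/def2-SVP in the gas phase is 12.7 kcal/mol below the complex of the two partners, with S1-O9 at 1.63 Å (bond order 1.06), H9-O8 at 1.10 Å (0.61), O9-H9 at 1.47 Å (0.24), O9-O5 at 2.32 Å (0.03).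

The point at 98% of that stretch is not the path's end: its energy stands 25.4 kcal/mol above the minimum at the product end of the path.

The calculation gives a reaction energy in electronic energy between the minima at the two ends of the path at B3LYP-D3(BJ)/def2-SVP in the gas phase that comes to -38.1 kcal/mol. The def2-SVP basis is too small for the bonds of oxidised sulfur. With the geometries unchanged, a better level, ωB97M-V/def2-TZVP, gives this step a reaction energy of -48.7 kcal/mol.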